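The question is which bonds change in the step `COC(=O)[C:7](/[CH:6]=[N:2]/C(C)C)=[N+:5]=[N-:9]>>COC(=O)[c:7]1[cH:6][n:2](C(C)C)[n:9][n:5]1` and how high its barrier is.

C7 carries the methyl ester group and stands between C6 and the diazo unit, in which N5 bears the formal positive charge and the terminal N9 the formal negative charge. C6 carries one hydrogen and is joined by a double bond to N2, and N2 carries the isopropyl group, so the imine unit stands directly next to the diazo carbon. Read along its backbone, the reactant is an open chain running N2, C6, C7, N5, N9. The two ends of that chain, N2 and N9, share no bond as drawn.

The product is a five-membered ring of two carbons and three nitrogens, with the isopropyl group on a ring nitrogen and the ester group on a ring carbon. Reactant and product hold the same atoms, so the step is an isomerisation: both nitrogens of the diazo unit stay, and nothing leaves.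

Setting the two drawings side by side gives the changes. The ends of the chain join: N2-N9 forms, and this new bond closes the ring. N2-C6 drops to a single bond. C6-C7 rises to a double bond, and C7-N5 drops to a single bond. N2 then has three single bonds, to C6, to N9 and to the isopropyl carbon. C6 keeps its hydrogen, and the ester and isopropyl groups stay on C7 and N2. What remains is the height of the barrier for this closure.

Energies are electronic, at B3LYP-D3(BJ)/def2-SVP; the barrier is counted from the minimum at the reactant end of the path; each number in a solvent rests on single points at the gas-phase geometries and is set against the gas phase; 0.5 kcal/mol or less counts as about the same. For this ring closure the calculation gives a barrier of 7.1 kcal/mol in the gas phase. In acetonitrile the conductor-like model lowers the barrier by 0.3 kcal/mol and SMD lowers it by 0.8 kcal/mol: the first counts as about the same as in the gas phase. In toluene the conductor-like model lowers the barrier by 0.1 kcal/mol and SMD lowers it by 0.8 kcal/mol: the first counts as about the same as in the gas phase. In the conductor-like model the barrier comes out about the same in acetonitrile and in toluene: 0.2 kcal/mol apart. The charges are IAO charges. The labelled atoms are N2, C6, C7, N5 and N9, the chain from the imine nitrogen through the imine carbon and the ester-bearing carbon to the two diazo nitrogens: N2-N9 forms, N2-C6 drops to a single bond, C6-C7 rises to a double bond, C7-N5 drops to a single bond, and N5-N9 is the bond between the two diazo nitrogens, drawn double on both sides of the arrow. The labelled atoms bear 0.22 e less charge, whatever its sign, at the transition state than at the reactant end of the path. Take 100 steps computed alike whose labelled atoms bear over 0.10 e less charge, signs aside, at the transition state: acetonitrile in the conductor-like model lowers the barrier in 31 of them, leaves it about the same in 36 and raises it in 33; this step is among the 36 with about the same barrier; in SMD acetonitrile lowers this step's barrier.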